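How far along its path does the saddle point of this step lie, and where does that place the step among others of its class?

At the reactant end of the path, before any bond has started to change, there is one molecule, and the step as drawn takes it to two: `O=[S@@:5]1[CH2:3][C:4](c2cccc(C(F)(F)F)c2)=[CH:9][CH2:7][O:1]1>>O=[S:5]=[O:1].FC(F)(F)c1cccc([C:4](=[CH2:3])[CH:9]=[CH2:7])c1`.

The step drawn here, read from left to right, is a retro-hetero-Diels-Alder loss of sulfur dioxide from a sultine to a diene.

The reactant `O=[S@@:5]1[CH2:3][C:4](c2cccc(C(F)(F)F)c2)=[CH:9][CH2:7][O:1]1` has a ring of six atoms. Going round it, S5 is bonded to C3, C3 to C4, C4 to C9 by a double bond, C9 to C7, C7 to O1, and O1 back to S5. Outside the ring, S5 carries one further oxygen atom by a double bond, and this oxygen stays on S5 throughout the step.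

The substituents on the reacting atoms can be read directly from the drawing. C3 and C7 are both methylene carbons, and C9 carries one hydrogen. C4 carries the one substituent on the carbon part of the ring, a phenyl ring, and that phenyl ring bears a trifluoromethyl group meta to C4. The trifluoromethyl group therefore sits on the aryl ring, away from the ring atoms themselves. C3 is the neighbour of C4 on one side and C9 the neighbour on the other.

Two bonds break: C3-S5 and C7-O1. These are the two links that join the carbon chain to the sulfur and oxygen atoms. C3-C4 rises to a double bond, C9-C7 rises to a double bond, and O1-S5 rises to a double bond. C4-C9 drops to a single bond.

The two products can now be named from these changes. S5, O1 and the oxygen outside the ring leave as `O=S=O`. The four carbons C3, C4, C9 and C7 stay bonded in a chain and become the diene `[CH2:7]=[CH:9][C:4](=[CH2:3])c1cccc(C(F)(F)F)c1`, with the aryl group still on C4. At the saddle point the reacting atoms form a ring of six atoms, and the shape is exo.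

What remains to be asked is how far C3-S5 and C7-O1 have come at that saddle point.

How far a bond has come means the share that it has made of its change in Wiberg bond order between the path's two ends; energies are electronic, at B3LYP-D3(BJ)/def2-SVP, in the gas phase, counted from the minimum at the reactant end of the path.

The barrier comes to 18.7 kcal/mol, the reaction energy to +5.6 kcal/mol.

The saddle point has C3-S5 at 2.30 Å (bond order 0.42) and C7-O1 at 1.97 Å (bond order 0.40).

The 63 steps of its class, computed alike, have a median of 56% for how far the two breaking bonds have come at the saddle point, and eight of ten lie between 52% and 57%; here it is 55% on the mean: this step lies inside that span.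

Of these steps the half with a reaction energy of +7.4 kcal/mol or under has its saddle points at a median of 54%, the other half at 56%: in this class the bonds have come less far at the saddle points of the less uphill steps; this step is of the less uphill half.

Its class beside two others computed alike, in the order of their median reaction energies; each gives that median and the median of how far the bonds have come at the saddle points: 151 steps of the kind a 1,3-dipolar cycloaddition of a nitrile imine to an alkyne: -107.7 kcal/mol, 15%; 56 steps of the kind a 1,3-shift of a silyl group from carbon to oxygen: -7.7 kcal/mol, 54%; this step's own class, 63 steps: +7.4 kcal/mol, 56%.

A next step of this step's class has 4 points to allow for around the class's median: eight of ten or more of its steps keep within that; less far the less uphill that next step is.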